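`[CH:4]#[N+:2][CH2-:5].COC(=O)C[N:6]=[CH2:7]`

The single change between the two structures stands on C4: the hydrogen atom of `C#[N+][CH2-]` is replaced by the methyl group of `[CH2-][N+]#CC`. Each of these molecules meets the same partner, `C=NCC(=O)OC`, whose ester group stands outside the bonds drawn as changing. The hydrogen member runs as `[CH:4]#[N+:2][CH2-:5].COC(=O)C[N:6]=[CH2:7]>>COC(=O)C[N:6]1[CH2:5][N:2]=[CH:4][CH2:7]1`, and the methyl member as `C[C:4]#[N+:2][CH2-:5].COC(=O)C[N:6]=[CH2:7]>>COC(=O)C[N:6]1[CH2:5][N:2]=[C:4](C)[CH2:7]1`. Each product, `COC(=O)CN1CC=NC1` and `COC(=O)CN1CN=C(C)C1`, holds a five-membered ring.

Two bonds form in this step, C4-C7 and C5-N6, while C7-N6 drops to a single bond and C4-N2 drops from a triple to a double bond. The methyl group sits directly on an atom that gains a bond, and C5, the atom that gains the other new bond, lies on the other side of N2. This placement leaves several matters open. How high is the barrier in each member? At the transition state, what happens at C4-C7, the bond at the substituted atom, and what at C5-N6, the bond at the other end of the molecule? How evenly do the two new bonds develop, and where does each step end?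

The setting, unless another is named: electronic energy, ωB97M-V/def2-TZVP//B3LYP-D3(BJ)/def2-SVP, the gas phase, with a barrier measured from the separated molecules. In the calculation, from the hydrogen member to the methyl member the barrier in electronic energy above the separated molecules at ωB97M-V/def2-TZVP//B3LYP-D3(BJ)/def2-SVP in the gas phase goes down by 1.3 kcal/mol, from 3.5 kcal/mol to 2.2 kcal/mol.

Now the transition states themselves. The bond orders are of Wiberg's kind, in the IAO basis, at B3LYP-D3(BJ)/def2-SVP. Along the path, the transition state is early in both members. The optimised structures show C4-C7 at 2.25 Å and C5-N6 at 2.41 Å at the transition state of the hydrogen member, and C4-C7 at 2.24 Å and C5-N6 at 2.55 Å at the transition state of the methyl member.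

The site of the change is C4, and the bond it gains is C4-C7. Set side by side, the two members are about the same in the C4-C7 distance and the mean share of their change in bond order that the two forming bonds have made, all at the transition state. The other new bond, C5-N6, closes at C5. Here the calculation finds that C5-N6 at the transition state of the methyl member, 2.55 Å, is longer than that bond at the transition state of the hydrogen member, 2.41 Å.

How evenly do the two forming bonds change in each structure? On this question, the synchronicity at the transition state of the methyl member, 0.76, is smaller than that at the transition state of the hydrogen member, 0.83. There remains the end of the step, the ring product of each member. For these two products, the reaction energy in electronic energy between the separate, relaxed molecules of the two sides at ωB97M-V/def2-TZVP//B3LYP-D3(BJ)/def2-SVP in the gas phase for the hydrogen member, -70.5 kcal/mol, is higher than that for the methyl member, -72.5 kcal/mol.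

Does the barrier go along with the C5-N6 distance at the transition state in this pair?

In this pair the lower barrier in electronic energy above the separated molecules at ωB97M-V/def2-TZVP//B3LYP-D3(BJ)/def2-SVP in the gas phase goes with the longer C5-N6 distance at the transition state.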